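Bonds to make and break in `COc1cccc([C:4](=[O:6])/[CH:7]=[C:9](/C)[O:1][CH:8]=O)c1>>COc1cccc(/[C:4]([O:6][CH:8]=O)=[CH:7]/[C:9](C)=[O:1])c1`: O6-C8 forms, O1-C8 breaks. Everything else on the drawing hangs on those two, so read the left side slowly. C8 carries a hydrogen and its own doubly bonded oxygen, and it is bonded to O1. O1 is bonded to C9, which also bears the methyl group and is double-bonded to C7. C7 is joined to C4, and C4 carries the aryl ring with its methoxy group and the ketone oxygen O6. The chain from O1 to O6 runs through C9, C7 and C4. On the right, C8 is bonded to O6 instead. C4-C7 rises to a double bond. C9-O1 rises to a double bond. O6-C4 drops to a single bond. C7-C9 drops to a single bond. The step drawn here, read from left to right, is a 1,5-shift of an acyl group between the two oxygens of an enol ester of a 1,3-dicarbonyl compound.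

The saddle point and the minima on both sides were optimised at B3LYP-D3(BJ)/def2-SVP in the gas phase. Every other level here is a single point on those geometries. How high is the barrier at the geometry's own level? How far does the number differ at each of the others? Convention for these notes: barriers are counted from the reactant at its lowest located minimum; unless something else is named they are given in electronic energy, in the gas phase, at B3LYP-D3(BJ)/def2-SVP.

Shifts come before barriers, in the order the level names suggest. Start with the level that has the same basis set in its name. In the calculation, going from B3LYP-D3(BJ)/def2-SVP to B3LYP/def2-SVP//B3LYP-D3(BJ)/def2-SVP, in electronic energy in the gas phase, moves the barrier, counted from the reactant at its lowest located minimum, by 0.2 kcal/mol, which counts as about the same. Then comes another basis set. By the computed energies, going from B3LYP-D3(BJ)/def2-SVP to B3LYP/6-31G(d)//B3LYP-D3(BJ)/def2-SVP, in electronic energy in the gas phase, moves the barrier, counted from the reactant at its lowest located minimum, by 0.9 kcal/mol, which counts as about the same (this shift includes the effect of dropping the dispersion correction). The line ends with another functional and another basis set. The single point there says that going from B3LYP-D3(BJ)/def2-SVP to PBE0-D3(BJ)/def2-TZVP//B3LYP-D3(BJ)/def2-SVP, in electronic energy in the gas phase, lowers the barrier, counted from the reactant at its lowest located minimum, by 1.8 kcal/mol.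

Now the barriers themselves, in that order, starting from the geometry's own level. The calculation gives an 11.2 kcal/mol barrier in electronic energy above the reactant at its lowest located minimum at B3LYP-D3(BJ)/def2-SVP in the gas phase. Next stands a 10.9 kcal/mol barrier in electronic energy above the reactant at its lowest located minimum at B3LYP/def2-SVP//B3LYP-D3(BJ)/def2-SVP in the gas phase. The following single point has a 10.3 kcal/mol barrier in electronic energy above the reactant at its lowest located minimum at B3LYP/6-31G(d)//B3LYP-D3(BJ)/def2-SVP in the gas phase. The end of the line shows a 9.3 kcal/mol barrier in electronic energy above the reactant at its lowest located minimum at PBE0-D3(BJ)/def2-TZVP//B3LYP-D3(BJ)/def2-SVP in the gas phase.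

What do the two ends of the step come to, level by level? The geometry's own level has a reaction energy of 0.7 kcal/mol in electronic energy between the separate, relaxed molecules of the two sides at B3LYP-D3(BJ)/def2-SVP in the gas phase. Next comes a reaction energy of 1.2 kcal/mol in electronic energy between the separate, relaxed molecules of the two sides at B3LYP/def2-SVP//B3LYP-D3(BJ)/def2-SVP in the gas phase. The third entry is a reaction energy of 0.9 kcal/mol in electronic energy between the separate, relaxed molecules of the two sides at B3LYP/6-31G(d)//B3LYP-D3(BJ)/def2-SVP in the gas phase. The computed value that closes the line is a reaction energy of 0.4 kcal/mol in electronic energy between the separate, relaxed molecules of the two sides at PBE0-D3(BJ)/def2-TZVP//B3LYP-D3(BJ)/def2-SVP in the gas phase.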